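The question: what does the step `CC(C)(C)[C@H:3]1[C:4](C)=[CH:6][O:1]1>>CC(C)(C)/[CH:3]=[C:4](/C)[CH:6]=[O:1]` do to its bonds, and what barrier does it carry?

O1-C3 breaks, O1-C6 rises to a double bond, C4-C3 rises to a double bond, and C6-C4 drops to a single bond. These are the bonds to account for, and the answer starts from the two structures.

The reactant, `CC(C)(C)[C@H:3]1[C:4](C)=[CH:6][O:1]1`, is a four-membered ring made of O1, C3, C4 and C6. O1 is the ring oxygen and is bonded to C3 and to C6. C3 carries one hydrogen and the tert-butyl group, and it is the one stereocentre of the molecule. C4 carries the methyl group. C6 carries one hydrogen. C4 and C6 share the ring double bond, and every other ring bond is drawn single.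

The product, `CC(C)(C)/[CH:3]=[C:4](/C)[CH:6]=[O:1]`, is an open chain. O1 is now bonded to C6 alone, as the oxygen of an aldehyde. C6 is the aldehyde carbon and is attached to C4. C4 still carries the methyl group and shares a double bond with C3, which still carries the tert-butyl group and its hydrogen. C3 is a double-bond carbon in the product, so the stereocentre of the reactant is gone.

Laying the two drawings side by side gives a short inventory. All four ring bonds change, and nothing outside the ring does. No bond forms between atoms that were apart in the reactant. Neither structure bears a formal charge, and both have the same atoms, so the step is an isomerisation: one molecule opens its ring and gives one molecule. What the drawings leave open is the height of the barrier on the way from ring to chain.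

No structure was relaxed in a solvent: each number there rests on single points at the gas-phase geometries and is set against the gas phase; energies are electronic, at B3LYP-D3(BJ)/def2-SVP, the barrier counted from the minimum at the reactant end of the path; 0.5 kcal/mol or less counts as about the same.

In the calculation the ring opening carries a barrier of 29.6 kcal/mol in the gas phase.

In the conductor-like model acetonitrile lowers the barrier by 1.4 kcal/mol and toluene lowers it by 0.7 kcal/mol.

In SMD acetonitrile lowers the barrier by 1.1 kcal/mol and toluene lowers it by 0.5 kcal/mol: the second counts as about the same as in the gas phase.

For each solvent the two continuum models, the conductor-like one and SMD, give barriers within 0.5 kcal/mol of each other.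

The charges are IAO charges.

The labelled atoms are O1, C3, C4 and C6, the ring atoms of the drawn reactant, and the bonds that change at them are O1-C3, which breaks, O1-C6 and C4-C3, which rise to double bonds, and C6-C4, which drops to a single bond.

Signs aside, the labelled atoms bear 0.23 e more charge at the transition state than at the reactant end of the path.

Take 100 steps computed alike whose labelled atoms bear over 0.10 e more charge, signs aside, at the transition state: acetonitrile in the conductor-like model lowers the barrier in 64 of them, leaves it about the same in 20 and raises it in 16; this step is among the 64 with the lower barrier; in SMD acetonitrile lowers this step's barrier.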